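`FC(F)(F)[C:9]#[N+:2][S-:4].CC[C:7](C1CC1)=[O:8]`

Start with the groups: a trifluoromethyl group sits on C9 of one partner, and an ethyl group and a cyclopropyl ring sit on C7 of the other. The reaction as drawn: `FC(F)(F)[C:9]#[N+:2][S-:4].CC[C:7](C1CC1)=[O:8]>>CC[C@:7]1(C2CC2)[S:4][N:2]=[C:9](C(F)(F)F)[O:8]1`. As drawn, from left to right, this step is a 1,3-dipolar cycloaddition of a nitrile sulfide to a carbonyl group.

On the left, `FC(F)(F)[C:9]#[N+:2][S-:4]` is the nitrile sulfide: C9 is triple-bonded to N2, N2 carries the formal plus charge, and S4 at the end of the chain carries the formal minus charge. Its partner `CC[C:7](C1CC1)=[O:8]` is ethyl cyclopropyl ketone, with C7 double-bonded to O8. On the right stands `CC[C@:7]1(C2CC2)[S:4][N:2]=[C:9](C(F)(F)F)[O:8]1`. This product has a five-membered ring of two carbons, one oxygen, one sulfur and one nitrogen. Two bonds are new: C9-O8 joins the ketone oxygen to the nitrile carbon, and S4-C7 joins the sulfur to the ketone carbon. C9-N2 drops to a double bond, and O8-C7 drops to a single bond. No link between atoms is gone. The formal charges on N2 and S4 have disappeared. C7 now bears four different groups, ethyl, cyclopropyl, O8 and S4, and the product is drawn as a single enantiomer.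

By reaction energy is meant the difference between the separate, relaxed molecules of the two sides; electronic energies in the gas phase are used throughout; one set of geometries, optimised at B3LYP-D3(BJ)/def2-SVP, serves both levels. This step's reaction energy is -35.1 kcal/mol at B3LYP-D3(BJ)/def2-SVP and -43.8 kcal/mol at ωB97M-V/def2-TZVP: a shift of -8.7 kcal/mol. Within the class, over 63 counted steps, shifts run from -10.0 kcal/mol to -6.9 kcal/mol in eight cases of ten, with a median of -8.3 kcal/mol; this step, one of those counted, lies inside that span. Given a further step of the class, the reaction energy at ωB97M-V/def2-TZVP is estimated as the one at B3LYP-D3(BJ)/def2-SVP less 8.3 kcal/mol; 1.7 kcal/mol is the margin, as far as that span reaches from the median; such a margin covers the move from one level to the other and says nothing of the error left at the second. Worked on this step, -35.1 kcal/mol less 8.3 kcal/mol makes -43.4 kcal/mol; at ωB97M-V/def2-TZVP the calculation gives -43.8 kcal/mol, 0.4 kcal/mol away, inside the margin.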